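`CC(C)/[CH:2]=[S+:5]/[O-:3].C[C:7]#[C:1]C(F)(F)F`

What does replacing the isopropyl group on C2 by a 4-chlorophenyl group do to the barrier and to the transition state when the sulfine adds to the trifluoromethyl alkyne?

The isopropyl member is drawn as `CC(C)/[CH:2]=[S+:5]/[O-:3].C[C:7]#[C:1]C(F)(F)F>>CC(C)[C@@H:2]1[S:5][O:3][C:7](C)=[C:1]1C(F)(F)F`, and the 4-chlorophenyl member as `Clc1ccc(/[CH:2]=[S+:5]/[O-:3])cc1.C[C:7]#[C:1]C(F)(F)F>>C[C:7]1=[C:1](C(F)(F)F)[C@@H:2](c2ccc(Cl)cc2)[S:5][O:3]1`. In both, C2 bears one hydrogen and the varied group and is double-bonded to S5, which carries O3. The alkyne bears the trifluoromethyl group on C1 and a methyl group on C7. The varied group sits directly on C2, an atom that gains a bond. Two bonds form, C2-C1 and O3-C7, and they close a ring of five atoms: C2, S5, O3, C7 and C1. C2-S5 drops to a single bond. C1-C7 is drawn triple in the alkyne and double in the product.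

From the structures one would expect the aryl ring to be conjugated with the carbon-sulfur double bond. The forecaster reasoned that this conjugation would lower the energy of the separated aryl sulfine and spread its electron density onto the ring. It reasoned that part of this conjugation would be given up on the way to the transition state, and that the chloro substituent would further dampen donation to the alkyne. The forecaster expected the isopropyl group to release electrons and to have no conjugation to lose. It thought that the size of this group would offset its advantage only in part. The forecaster expected the isopropyl member to have the lower barrier, and it guessed a definite gap between the two.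

Unless something else is named, an energy here is an electronic energy at ωB97M-V/def2-TZVP on geometries from B3LYP-D3(BJ)/def2-SVP in the gas phase, and a barrier is counted from the separated molecules. On the order of the two members, the blind forecast that the isopropyl member would have the lower barrier does not hold: the barrier in electronic energy above the separated molecules at ωB97M-V/def2-TZVP//B3LYP-D3(BJ)/def2-SVP in the gas phase for the 4-chlorophenyl member, 14.4 kcal/mol, is lower than that for the isopropyl member, 16.4 kcal/mol. The blind forecast of 2.0 kcal/mol for the gap by which the isopropyl member would lie below the other, both barriers taken in electronic energy above the separated molecules at ωB97M-V/def2-TZVP//B3LYP-D3(BJ)/def2-SVP in the gas phase, came out 4.0 kcal/mol too large. Read from one member to the other, the barrier in electronic energy above the separated molecules at ωB97M-V/def2-TZVP//B3LYP-D3(BJ)/def2-SVP in the gas phase of the 4-chlorophenyl member lies 2.0 kcal/mol below that of the isopropyl member.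

The bond to ask about next is C2-C1, the new bond at the atom that carries the varied group, and then O3-C7 at the other end of the chain. The bond orders are of Wiberg's kind, in the IAO basis and the charges are IAO charges, at B3LYP-D3(BJ)/def2-SVP. C2-C1 and O3-C7 are about equally far along at the transition state of the isopropyl member, and C2-C1 and O3-C7 are about equally far along at the transition state of the 4-chlorophenyl member. Setting the two saddle points side by side at C2, O3, C1 and C7, the calculation finds that the two members are about the same in the share of its change in bond order that C2-C1 has made, the share of its change in bond order that O3-C7 has made, the charge on C2, the charge on O3, the charge on C1 and the charge on C7, all at the transition state. Where on the path do these structures stand? The transition state is early in both members.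

The isopropyl member closes to `CC1=C(C(F)(F)F)[C@H](C(C)C)SO1` and the 4-chlorophenyl member to `CC1=C(C(F)(F)F)[C@@H](c2ccc(Cl)cc2)SO1`. As for where the step ends, the reaction energy in electronic energy between the separate, relaxed molecules of the two sides at ωB97M-V/def2-TZVP//B3LYP-D3(BJ)/def2-SVP in the gas phase for the 4-chlorophenyl member, -57.7 kcal/mol, is higher than that for the isopropyl member, -59.4 kcal/mol. One last comparison takes the barriers from the method that supplied the geometries. The barrier in electronic energy above the separated molecules at B3LYP-D3(BJ)/def2-SVP in the gas phase for the isopropyl member, 5.4 kcal/mol, and that for the 4-chlorophenyl member, 4.8 kcal/mol, are about the same.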